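`C[CH2:4][OH:6].FC(F)[C:3](c1ccncc1)=[O:2]>>C[CH:4]=[O:6].FC(F)[C@H:3](c1ccncc1)[OH:2]`

`C[CH2:4][OH:6].FC(F)[C:3](C1OCCO1)=[O:2]>>C[CH:4]=[O:6].FC(F)[C@@H:3](C1OCCO1)[OH:2]`

The pair shown is made of two reactions of a single class: from left to right as drawn, an uncatalysed transfer of two hydrogens from an alcohol to a carbonyl group each time.

One swap separates the two structures: the group on C3 is a 4-pyridyl group in the 4-pyridyl member and a 1,3-dioxolan-2-yl group in the 1,3-dioxolan-2-yl member. The 4-pyridyl group is a six-membered ring with one nitrogen, attached through the carbon opposite that nitrogen. The 1,3-dioxolan-2-yl group is a five-membered ring with two oxygens, attached through the carbon between them.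

Everything else about the drawing is shared by both members. Left-hand side: ethanol, with H4 on C4 and H6 on O6, plus a ketone whose carbonyl carbon C3 is double-bonded to O2 and bears a difluoromethyl group next to the varied group. Right-hand side: acetaldehyde plus a secondary alcohol. New on the right are H4-C3 and H6-O2; gone are H4-C4 and O6-H6. C4-O6 rises to a double bond, and C3-O2 drops to a single bond.

The varied group sits directly on C3, an atom whose bonds change, on both sides of each reaction. C4 and O6 belong to the other molecule on both sides.

Both reaction energies are defined alike: the difference between the separate, relaxed molecules of the two sides, with the left-hand side subtracted; the structures of reactants and products were optimised once, in the gas phase, and both media use them; lower means further towards the negative; at 1.0 kcal/mol or less apart, two reaction energies are too close to call; what is compared throughout is the electronic reaction energy at B3LYP-D3(BJ)/def2-SVP. In the gas phase the reaction energy of the 4-pyridyl member is -3.5 kcal/mol and that of the 1,3-dioxolan-2-yl member -10.5 kcal/mol, so that the 1,3-dioxolan-2-yl member lies 7.0 kcal/mol lower. The 4-pyridyl member has a reaction energy of -5.1 kcal/mol in a conductor-like polarizable continuum model of acetonitrile, the 1,3-dioxolan-2-yl member one of -9.7 kcal/mol; the difference comes to 4.6 kcal/mol, and the lower value belongs to the 1,3-dioxolan-2-yl member. The 1,3-dioxolan-2-yl member's reaction energy less the 4-pyridyl member's equals the energy of an exchange on paper, in which the 1,3-dioxolan-2-yl member's reaction runs forwards and the 4-pyridyl member's backwards. The shifts from the gas phase to the conductor-like model of acetonitrile are -1.6 kcal/mol (the 4-pyridyl member) and +0.8 kcal/mol (the 1,3-dioxolan-2-yl member); the difference reads -7.0 kcal/mol in the gas phase and -4.6 kcal/mol in the conductor-like model of acetonitrile and so changes by 2.4 kcal/mol. The count for this class covers 242 pairs built from 215 reactions: one reaction energy shifts by 0.8 kcal/mol and a pair's difference by 0.5 kcal/mol (median sizes); in eight pairs out of ten the difference changes by 1.1 kcal/mol at most; of 153 pairs with a lower member in the gas phase, that member is still the lower in the conductor-like model of acetonitrile in 143, the other one in none, and the call is too close in 10; that count includes this pair. For a pair of the class that was not counted, the difference in the gas phase is kept as the estimate in the conductor-like model of acetonitrile, with 1.1 kcal/mol either way covering eight cases out of ten; the ranking is kept in 143 of 153 ranked pairs; the 0.5 kcal/mol of a difference compares with 0.8 kcal/mol for a reaction energy on its own: larger, though not double; whether the continuum model is right in itself, these counts do not say. This pair's own difference changes by 2.4 kcal/mol between the two settings, outside the rule's 1.1 kcal/mol; the 1,3-dioxolan-2-yl member stays the lower member, in the gas phase and in the conductor-like model of acetonitrile.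

How often such an estimate holds was counted on some computed cases of the class; for further cases it may hold less often.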